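What can be read off before any energy is named? In the allyl member the nitrone `C=CC[N+](=C)[O-]` meets the aryl alkyne `C#Cc1ccc(F)cc1`, and the step as drawn is `C=CC[N+:1](=[CH2:4])[O-:6].Fc1ccc([C:7]#[CH:5])cc1>>C=CC[N:1]1[CH2:4][CH:5]=[C:7](c2ccc(F)cc2)[O:6]1`. Two bonds form, C4-C5 and O6-C7, and a five-membered ring closes through N1, C4, C5, C7 and O6. The phenyl member starts from the nitrone `[CH2:4]=[N+:1]([O-:6])c1ccccc1` and meets the same alkyne. The one change is the group on N1. In the allyl group a saturated carbon stands between N1 and the double bond, while the phenyl ring sits directly on N1. Is that change on a reacting atom? No new bond is drawn at N1, yet N1 is joined to C4 and to O6, the two nitrone atoms that take new bonds.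

What might the change do, judged from the structures alone? One would expect the allyl group to behave as a plain alkyl substituent and leave the dipole reactive, with no conjugation to it. The forecaster reasoned that the phenyl ring would conjugate with the dipole and lower the energy of the nitrone in its ground state. That delocalization was thought to be lost on the way to the transition state, with the price appearing as extra barrier. The forecaster expected the ring to pull electron density away from the dipole as well. The forecaster concluded that the allyl member would have the lower barrier and committed to a size for the gap.

Unless something else is named, barriers are counted from the separated molecules and given in electronic energy, in the gas phase, at ωB97M-V/def2-TZVP//B3LYP-D3(BJ)/def2-SVP. The blind forecast that the allyl member would have the lower barrier does not hold: the barrier in electronic energy above the separated molecules at ωB97M-V/def2-TZVP//B3LYP-D3(BJ)/def2-SVP in the gas phase for the allyl member, 12.6 kcal/mol, is higher than that for the phenyl member, 9.1 kcal/mol. As for the size of the gap, the blind forecast of 2.5 kcal/mol for the gap by which the allyl member would lie below the other, both barriers taken in electronic energy above the separated molecules at ωB97M-V/def2-TZVP//B3LYP-D3(BJ)/def2-SVP in the gas phase, came out 6.0 kcal/mol too large. What, then, is the computed separation of the two members? The barrier in electronic energy above the separated molecules at ωB97M-V/def2-TZVP//B3LYP-D3(BJ)/def2-SVP in the gas phase of the phenyl member lies 3.5 kcal/mol below that of the allyl member.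

A sceptic now has to look inside each transition state. The bond orders are of Wiberg's kind, in the IAO basis and the charges are IAO charges, at B3LYP-D3(BJ)/def2-SVP. Take C4, joined to N1 in both members: how long is C4-C5 at the transition state? The optimised structures have C4-C5 at 2.15 Å at the transition state of the allyl member and C4-C5 at 2.18 Å at the transition state of the phenyl member. And what of O6, the other atom joined to N1? There, O6-C7 at the transition state of the phenyl member, 2.29 Å, is longer than that bond at the transition state of the allyl member, 2.24 Å. Where on the path do these structures stand? The transition state is early in both members. What charge sits on the reacting atoms? The two members are about the same in the charge on C4, the charge on O6, the charge on C5 and the charge on C7, all at the transition state. Where does the step end? The reaction energy in electronic energy between the separate, relaxed molecules of the two sides at ωB97M-V/def2-TZVP//B3LYP-D3(BJ)/def2-SVP in the gas phase for the phenyl member, -54.3 kcal/mol, is lower than that for the allyl member, -52.4 kcal/mol. And the barriers at the level used for the geometries? The barrier in electronic energy above the separated molecules at B3LYP-D3(BJ)/def2-SVP in the gas phase for the allyl member, 7.1 kcal/mol, is higher than that for the phenyl member, 3.8 kcal/mol.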